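`CS(=O)(=O)[N:7]=[S@@:4](C)[CH2:3][CH:2]=[CH2:1]`

A: Start at sulfur. S4 carries a methyl group and an allyl chain attached through C3, and it is double-bonded to N7. N7 bears a methanesulfonyl group, and C1 is the unsubstituted end of the alkene.
B: Write out the step with its labels.
A: Here it is: `CS(=O)(=O)[N:7]=[S@@:4](C)[CH2:3][CH:2]=[CH2:1]>>CS(=O)(=O)[N:7]([CH2:1][CH:2]=[CH2:3])[S:4]C`.
B: What class of step is that?
A: As drawn, from left to right, this step is a [2,3] rearrangement of an allyl sulfilimine to an N-allyl sulfenamide.
B: Which bonds change in the drawing?
A: C1-N7 forms and C3-S4 breaks. C2-C3 rises to a double bond, and C1-C2 drops to a single bond.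
B: What would one expect from the structures alone?
A: The forecaster reasoned that a weak sulfur-carbon bond and a polarized sulfur-nitrogen bond would be traded for a strong carbon-nitrogen bond and a normal sulfur-nitrogen single bond. It expected a clearly downhill reaction energy. The forecaster thought that the lone methyl group on sulfur would leave the compact cyclic geometry unhindered. The barrier should be typical of rearrangements that proceed near room temperature.
B: How high is the climb, then?
A: Unless something else is named, an energy here is an electronic energy at ωB97M-V/def2-TZVP on geometries from B3LYP-D3(BJ)/def2-SVP in the gas phase, and a barrier is counted from the reactant at its lowest located minimum. The climb to the saddle point comes out as a barrier in electronic energy above the reactant at its lowest located minimum at ωB97M-V/def2-TZVP//B3LYP-D3(BJ)/def2-SVP in the gas phase that comes to 26.4 kcal/mol. As for its height, the blind forecast of 19.0 kcal/mol for the barrier in electronic energy above the reactant at its lowest located minimum at ωB97M-V/def2-TZVP//B3LYP-D3(BJ)/def2-SVP in the gas phase came out 7.4 kcal/mol too low.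
B: What is zero-point energy, before we go on to it?
A: It is the vibrational energy that a molecule keeps even in its lowest vibrational state.
B: Where does that term put the climb?
A: With it, the calculation has a barrier in electronic energy with zero-point energy above the reactant at its lowest located minimum at ωB97M-V/def2-TZVP//B3LYP-D3(BJ)/def2-SVP in the gas phase that comes to 25.5 kcal/mol.
B: And enthalpy?
A: Enthalpy brings a barrier in enthalpy above the reactant at its lowest located minimum at ωB97M-V/def2-TZVP//B3LYP-D3(BJ)/def2-SVP in the gas phase that comes to 25.2 kcal/mol.
B: What comes next?
A: The harmonic treatment yields a barrier in free energy (harmonic, 1 atm) above the reactant at its lowest located minimum at ωB97M-V/def2-TZVP//B3LYP-D3(BJ)/def2-SVP in the gas phase that comes to 26.3 kcal/mol. Grimme's handling of the low modes brings a barrier in free energy (low modes after Grimme, 1 atm) above the reactant at its lowest located minimum at ωB97M-V/def2-TZVP//B3LYP-D3(BJ)/def2-SVP in the gas phase that comes to 26.0 kcal/mol.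
B: What about the standard state?
A: The harmonic treatment then carries a barrier in free energy (harmonic, 1 M) above the reactant at its lowest located minimum at ωB97M-V/def2-TZVP//B3LYP-D3(BJ)/def2-SVP in the gas phase that comes to 26.3 kcal/mol. Its low-mode counterpart carries a barrier in free energy (low modes after Grimme, 1 M) above the reactant at its lowest located minimum at ωB97M-V/def2-TZVP//B3LYP-D3(BJ)/def2-SVP in the gas phase that comes to 26.0 kcal/mol.
B: Where does the step lead?
A: The path ends with a -15.4 kcal/mol reaction energy in electronic energy between the minima at the two ends of the path at ωB97M-V/def2-TZVP//B3LYP-D3(BJ)/def2-SVP in the gas phase. Next comes a -22.6 kcal/mol reaction energy in electronic energy between the minima at the two ends of the path at B3LYP-D3(BJ)/def2-SVP in the gas phase. The calculation also has a -16.7 kcal/mol reaction energy in electronic energy between the separate, relaxed molecules of the two sides at ωB97M-V/def2-TZVP//B3LYP-D3(BJ)/def2-SVP in the gas phase. The blind forecast of -26.0 kcal/mol for the reaction energy in electronic energy between the separate, relaxed molecules of the two sides at ωB97M-V/def2-TZVP//B3LYP-D3(BJ)/def2-SVP in the gas phase came out 9.3 kcal/mol too low.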